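`c1cc(-c2ccoc2)[n:6][c:2]([N:1]=[N+:8]=[N-:4])c1>>c1cc(-c2ccoc2)[n:6]2[n:4][n:8][n:1][c:2]2c1`

`FC(F)(F)c1cccc(-c2ccc[c:2]([N:1]=[N+:8]=[N-:4])[n:6]2)c1>>FC(F)(F)c1cccc(-c2ccc[c:2]3[n:1][n:8][n:4][n:6]23)c1`

The pair shown is made of two reactions of a single class: each time, from left to right as drawn, an azide-tetrazole ring closure.

In the 3-furyl member and the 3-(trifluoromethyl)phenyl member alike, the core is a pyridine ring in which the ring nitrogen N6 is bonded to C2, and C2 carries an azide chain of three nitrogens, with N1 on C2, N8 in the middle and N4 at the free end. That open chain stands on the left-hand side of each reaction, with a formal positive charge on N8 and a formal negative charge on N4. The right-hand side of each reaction is a single fused bicycle with no formal charges. Its new bond is N6-N4, which closes a five-membered ring of C2, N1, N8, N4 and N6; this ring shares the atoms C2 and N6 with the six-membered ring. C2-N1 gains double-bond character. No bond between the labelled atoms is gone. The one changed group stands on the ring carbon bonded to N6 on the side away from C2. In the 3-furyl member it is a furan ring, joined through a ring carbon that has no bond to oxygen; in the 3-(trifluoromethyl)phenyl member it is a phenyl ring with a trifluoromethyl group two ring bonds from the point of attachment. On both sides of each reaction, this group sits next to N6.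

Neither the kind of energy nor the medium changes: each number is an electronic reaction energy in the gas phase; the same structures, those optimised at B3LYP-D3(BJ)/def2-SVP, are used at both levels; one definition serves both members: right-hand side less left-hand side, taken between the reactant and the product, each at its lowest located minimum; two reaction energies within 1.0 kcal/mol of each other are too close to call; otherwise the more negative one is named as the lower. At B3LYP/def2-SVP the 3-furyl member shows a reaction energy of 1.4 kcal/mol, the 3-(trifluoromethyl)phenyl member one of 5.0 kcal/mol: a difference of 3.6 kcal/mol, and the 3-furyl member lies lower. At B3LYP-D3(BJ)/def2-SVP the reaction energy of the 3-furyl member is 0.0 kcal/mol and that of the 3-(trifluoromethyl)phenyl member 3.7 kcal/mol; the 3-furyl member's reaction energy is the lower of the two, by 3.7 kcal/mol. On paper, the 3-(trifluoromethyl)phenyl member's reaction forwards and the 3-furyl member's backwards add up to an exchange, whose energy is the 3-(trifluoromethyl)phenyl member's reaction energy less the 3-furyl member's. As the level changes, the 3-furyl member's reaction energy shifts by -1.4 kcal/mol, the 3-(trifluoromethyl)phenyl member's by -1.3 kcal/mol; the difference reads +3.6 kcal/mol at B3LYP/def2-SVP and +3.7 kcal/mol at B3LYP-D3(BJ)/def2-SVP and so changes by 0.1 kcal/mol. The count for this class covers 447 pairs built from 391 reactions: by size, reaction energies shift by 0.7 kcal/mol in the median and differences change by 0.1 kcal/mol; eight in ten differences change by no more than 0.1 kcal/mol; a lower member can be named at B3LYP/def2-SVP in 166 pairs: at B3LYP-D3(BJ)/def2-SVP the same member is lower in 159, the other in none, and the call is too close in 7; this pair was itself counted for the class. If a further pair from the class is to be judged, take the difference as it stands at B3LYP/def2-SVP and use that value at B3LYP-D3(BJ)/def2-SVP: eight pairs out of ten stay within 0.1 kcal/mol; the ranking is kept in 159 of 166 ranked pairs; for a single reaction energy the median shift is 0.7 kcal/mol: at least twice a difference's 0.1 kcal/mol; whether either level is right in itself, these counts do not say. Carried over unchanged, this pair's difference would be off by 0.1 kcal/mol, within the 0.1 kcal/mol allowed; and the 3-furyl member keeps the lower reaction energy from B3LYP/def2-SVP to B3LYP-D3(BJ)/def2-SVP.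

How often such an estimate holds was counted on some computed cases of the class; for further cases it may hold less often.

B3LYP-D3(BJ)/def2-SVP puts the reaction energies too high: on the same geometries ωB97M-V/def2-TZVP gives -4.7 kcal/mol for the 3-furyl member and -2.2 kcal/mol for the 3-(trifluoromethyl)phenyl member. In electronic energy the step for the 3-(trifluoromethyl)phenyl member is therefore downhill, not uphill.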